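What did the forecaster have? It had the structures, the bonds that change, the level, the medium and the question. It had no number from the calculation. I begin where it began, with the drawing.

Here is the step as drawn: `C[CH:2]=[CH2:7].FC(F)(F)c1cccc([C:5](=[O:3])[O:8][OH:9])c1>>C[C@@H:2]1[CH2:7][O:9]1.FC(F)(F)c1cccc([C:5]([OH:3])=[O:8])c1`. The step drawn here, read from left to right, is an epoxidation of an alkene by a peracid (the Prilezhaev reaction). Partner A is `[CH2:7]=[CH:2]C`, which bears C2 and C7, and partner B is `[O:3]=[C:5]([O:8][OH:9])c1cccc(C(F)(F)F)c1`, which bears O3, C5, O8, O9 and H9.

I read the drawing atom by atom. O9 is the outer oxygen of the peroxy chain, and it carries H9. C2 bears the methyl group, and C7 is the methylene end. C7-O9 forms. C2-O9 forms. O9-O8 breaks. O9-H9 breaks and H9-O3 forms. The first product holds a three-membered ring of two carbons and one oxygen. The second product keeps the trifluoromethyl group on its benzene ring.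

Now the forecast. The forecaster expected partner A to act as the nucleophile and partner B as the electrophile. It reasoned that the methyl group on C2 would push the barrier down. It reasoned that the trifluoromethyl group would push the barrier down too. It thought the cost of stretching the peroxide bond would remain. It thought the ordering of the cyclic arrangement would remain as well. It guessed one value for the free energy of activation above the complex of the two partners. The forecaster expected a strongly exothermic step, so it expected an early transition state. It expected O9-O8 to be stretched but still unbroken at that point. It thought O9-H9 would be only slightly longer than a normal hydroxyl bond. It reasoned that the proton would complete its move toward O3 after the barrier.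

Now I turn to the calculation. What follows is free energy (low modes after Grimme, 1 M) at ωB97M-V/def2-TZVP on geometries from B3LYP-D3(BJ)/def2-SVP in the gas phase, with each barrier counted from the complex of the two partners, wherever nothing else is named.

How high is the saddle point? The calculation gives a barrier of 11.1 kcal/mol at B3LYP-D3(BJ)/def2-SVP in the gas phase, in electronic energy, above the separated molecules. The figure I need is a barrier of 25.9 kcal/mol at ωB97M-V/def2-TZVP//B3LYP-D3(BJ)/def2-SVP in the gas phase, in free energy (low modes after Grimme, 1 M), above the complex of the two partners. The blind forecast of 18.5 kcal/mol for the barrier in free energy (low modes after Grimme, 1 M) above the complex of the two partners at ωB97M-V/def2-TZVP//B3LYP-D3(BJ)/def2-SVP in the gas phase turned out 7.4 kcal/mol too low.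

What does each partner spend on its new shape? The electronic distortion energy of partner B at B3LYP-D3(BJ)/def2-SVP in the gas phase, 26.1 kcal/mol, is larger than that of partner A, 1.1 kcal/mol. Against that stands an electronic interaction energy of -16.0 kcal/mol between the two distorted partners at the transition state at B3LYP-D3(BJ)/def2-SVP in the gas phase.

I move on to the geometry and take the peroxide link. The optimised structure starts from O9-O8 at 1.42 Å at the reactant end of the path. At the saddle point I find O9-O8 at 1.82 Å at the transition state. The forecast of 1.88 Å for O9-O8 turned out 0.06 Å too long, which counts as a hit.

Then the bond that holds the proton. The path opens with O9-H9 at 0.99 Å at the reactant end of the path. The saddle point has O9-H9 at 1.01 Å at the transition state. The forecast of 1.03 Å for O9-H9 turned out 0.02 Å too long, which counts as a hit.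

The proton's new bond is next. I find H9-O3 at 1.63 Å, and the path closes with H9-O3 at 1.00 Å at the product end of the path.

The two carbons remain. C2-O9 at the transition state, 2.12 Å, is longer than C7-O9, 2.06 Å.

One question is left, and lengths alone will not settle it for me. The charges are IAO charges and the bond orders are of Wiberg's kind, in the IAO basis, at B3LYP-D3(BJ)/def2-SVP. With that in hand, I ask how far each bond has come. O9-O8 stands at 46% of its change in bond order at the transition state. C7-O9 stands at 34% of its change in bond order, and C2-O9 stands at 30% of its change in bond order. H9-O3 stands at 16% of its change in bond order, and O9-H9 stands at 10% of its change in bond order. The several forming and breaking bonds have made 27% of their change in bond order on average. The blind forecast that the transition state would be early holds: the saddle point is early.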